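`Cl[C:4]#[N+:1][O-:3].CC[C:8]#[C:9]C>>CC[c:8]1[c:4](Cl)[n:1][o:3][c:9]1C`

`CC(C)[C:4]#[N+:1][O-:3].CC[C:8]#[C:9]C>>CC[c:8]1[c:4](C(C)C)[n:1][o:3][c:9]1C`

The pair shown is made of two reactions of a single class: each time, from left to right as drawn, a 1,3-dipolar cycloaddition of a nitrile oxide to an alkyne.

The single change between the two structures is the group on C4: a chlorine atom in the chloro member, an isopropyl group in the isopropyl member. The left-hand side of each reaction holds two separate molecules. One is the nitrile oxide, a chain of three atoms in which C4 is triple-bonded to N1 and N1 is singly bonded to O3, with a formal positive charge on N1 and a formal negative charge on O3. The other is the same alkyne in both members, with the triple bond C8-C9, an ethyl group on C8 and a methyl group on C9. The right-hand side holds one molecule, a five-membered ring that runs C4, N1, O3, C9, C8 and back to C4. The bonds C4-C8 and O3-C9 are new on the right-hand side, and they close the ring. The triple bonds C4-N1 and C8-C9 are gone, both atom pairs being joined by ring bonds, and the formal charges on N1 and O3 are gone as well. The changed group sits directly on C4 on both sides: at the end of the chain on the left-hand side, and on the ring atom between N1 and C8 on the right-hand side. C4 is an atom whose bonds change, at one end of the new bond C4-C8.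

Which member has the lower, that is the more negative, reaction energy is said only for differences above 1.0 kcal/mol; what is compared throughout is the electronic reaction energy at B3LYP-D3(BJ)/def2-SVP; one definition serves both members: right-hand side less left-hand side, taken between the separate, relaxed molecules of the two sides; structures are not part of the comparison: reactants and products are the gas-phase ones in both media. The reaction energies in the gas phase are -91.5 kcal/mol (the chloro member) and -79.6 kcal/mol (the isopropyl member): the chloro member is lower in reaction energy by 11.9 kcal/mol. In a conductor-like polarizable continuum model of toluene, -91.1 kcal/mol is computed as the reaction energy of the chloro member, -78.5 kcal/mol as that of the isopropyl member; the difference comes to 12.6 kcal/mol, and the lower value belongs to the chloro member. The difference, the isopropyl member's reaction energy less the chloro member's, is what a formal exchange would cost or give: the isopropyl member's reaction forwards together with the chloro member's backwards. The shifts from the gas phase to the conductor-like model of toluene are +0.4 kcal/mol (the chloro member) and +1.1 kcal/mol (the isopropyl member): the difference goes from +11.9 kcal/mol to +12.6 kcal/mol, a change of 0.7 kcal/mol. From 172 reactions of this class 245 pairs were formed and counted: a pair's difference changes by a median of 0.2 kcal/mol, against 1.2 kcal/mol for a reaction energy alone, both as sizes; in eight pairs out of ten the change is 0.4 kcal/mol or less; a lower member is named in the gas phase in 156 pairs; in the conductor-like model of toluene that member stays lower in 147, gives way in none, and the call is too close in 9; the pairs counted for the class include this pair. On a further pair from this class, carry the difference in the gas phase over unchanged; eight times out of ten the difference in the conductor-like model of toluene lies within 0.4 kcal/mol of that; the ranking is kept in 147 of 156 ranked pairs; single reaction energies are shifted at least twice as much, 1.2 kcal/mol against 0.2 kcal/mol in the median; whether the continuum model is right in itself, these counts do not say. This pair: a change of 0.7 kcal/mol in the difference, outside the 0.4 kcal/mol that covers eight pairs in ten; the ranking is the same both times: the chloro member lies lower in the gas phase and in the conductor-like model of toluene.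

How often such an estimate holds was counted on some computed cases of the class; for further cases it may hold less often.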